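Start with the groups around the reacting atoms in the drawing: `C=[C:8](/[C:2](N)=[CH:9]\C)[N:3](C)N>>C=[C:8]1[C-:2](N)[C@H:9](C)[N@@+:3]1(C)N`. In this step, as in every member of its class, a carbon-nitrogen bond forms and a carbon-carbon double bond becomes a single bond; the members are steps that start from one molecule, all from a public data set and recomputed here. Of a structure only the changing bonds, and which of them have an atom in common, decide on membership; 10 non-hydrogen atoms is the largest member's size. The reactant is a diene that runs from a methylene end through C8 and C2 to C9. C8 holds that methylene end by a double bond and carries N3, a neutral nitrogen with a methyl group and an amino group on it, the two nitrogens joined directly. C2, the neighbour of C8 on the chain, carries a second amino group and a double bond to C9. C9 bears one hydrogen and a methyl group. N3 and C9 are the two ends of a four-atom stretch, N3, C8, C2 and C9, and the step joins those ends. N3-C9 forms, and C2-C9 drops to a single bond. New in the product is a four-membered ring of N3, C8, C2 and C9, with the methylene group outside the ring on C8. N3 now bears a formal positive charge, C2 has a formal negative charge beside its amino group, and the two charges stand at opposite corners of the ring. N3 and C9 each now bear four different groups and are drawn as stereocentres. Electronic energies in the gas phase, barriers from the minimum at the reactant end of the path; both levels on geometries from B3LYP-D3(BJ)/def2-SVP. This step's barrier is 70.1 kcal/mol at M06-2X/def2-TZVP and 69.4 kcal/mol at ωB97M-V/def2-TZVP: it moves by -0.7 kcal/mol. That move has a median of -1.2 kcal/mol in its class (96 steps computed alike) and runs from -2.0 kcal/mol to 0.0 kcal/mol in eight of ten: this step lies inside that span. For a next step of this class computed alike, add the class's median to its barrier at M06-2X/def2-TZVP and allow 1.2 kcal/mol either way for the barrier at ωB97M-V/def2-TZVP: it held in eight of ten or more of these steps. With nothing added this step's barriers at M06-2X/def2-TZVP and at ωB97M-V/def2-TZVP lie 0.7 kcal/mol apart; adding the median gives 68.9 kcal/mol and leaves 0.5 kcal/mol: within the allowance. This step belongs to the 96 steps counted.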